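I start where the forecaster started. It could see the two structures, the bonds that change, the level and the medium. It could see no number of the calculation. I write the reaction down: `CC(C)(C)[C:4]#[N+:5][N-:2]C.CC[C:1]#[CH:9]>>CC[c:1]1[c:4](C(C)(C)C)[n:5][n:2](C)[cH:9]1`.

As drawn, from left to right, this step is a 1,3-dipolar cycloaddition of a nitrile imine to an alkyne.

Partner A is `C[N-:2][N+:5]#[C:4]C(C)(C)C`, which bears N2, C4 and N5, and partner B is `[CH:9]#[C:1]CC`, which bears C1 and C9.

I read the drawing. Two bonds form: C4-C1 and N2-C9. C4 bears the tert-butyl group and N2 bears the methyl group. C1 bears the ethyl group, and C9 is the terminal carbon with its hydrogen. The product has a ring of five atoms: C1, C4, N5, N2 and C9.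

Now the forecast. The forecaster judged the triple bond of partner B to be weakly polarized by the ethyl group. It reasoned that a filled orbital of partner A would donate into partner B. It assumed the largest coefficient of that orbital would sit on C4. That preference should pair C4 with the terminal carbon C9. The forecaster concluded that the pairing drawn here would be the electronically mismatched one. It also expected the tert-butyl group on C4 to meet the carbon with the ethyl group at the forming bond. Both effects should raise the barrier above that of the opposite orientation. The forecaster thought partner A quite reactive. It expected the new ring to release a great deal of energy. From all this it guessed a barrier for this orientation. It expected C4-C1 to stay longer than N2-C9 at the saddle point. The forecaster reasoned that the large release of energy should make the transition state early. Both new bonds should still be long there.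

I leave the forecast and open the calculation. I need energies now. The level is ωB97X-D/def2-TZVP//B3LYP-D3(BJ)/def2-SVP in the gas phase, the energies are given in electronic energy and a barrier is counted from the separated molecules, unless something else is named.

How high is the climb? In the calculation, level after level on the same structures (the saddle point and the minima on both sides, from B3LYP-D3(BJ)/def2-SVP), the barrier in electronic energy above the separated molecules in the gas phase reads 5.4 kcal/mol at B3LYP-D3(BJ)/def2-SVP, 8.0 kcal/mol at B3LYP-D3(BJ)/def2-TZVP, 7.2 kcal/mol at PBE0-D3(BJ)/def2-TZVP, 8.9 kcal/mol at ωB97X-D/6-311+G(d,p) and 10.3 kcal/mol at ωB97X-D/def2-TZVP. The blind forecast of 14.0 kcal/mol for the barrier in electronic energy above the separated molecules at ωB97X-D/def2-TZVP//B3LYP-D3(BJ)/def2-SVP in the gas phase came out 3.7 kcal/mol too high.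

The product side comes next. The calculation has a reaction energy of -108.9 kcal/mol at ωB97X-D/def2-TZVP//B3LYP-D3(BJ)/def2-SVP in the gas phase, in electronic energy, between the separate, relaxed molecules of the two sides.

What does the saddle point cost each partner? The electronic distortion energy of partner A at B3LYP-D3(BJ)/def2-SVP in the gas phase, 9.5 kcal/mol, is larger than that of partner B, 7.0 kcal/mol. Against that stands an electronic interaction energy of -11.1 kcal/mol between the two distorted partners at the transition state at B3LYP-D3(BJ)/def2-SVP in the gas phase.

I turn to the geometry, one new bond at a time. The optimised saddle point has a C4-C1 distance of 2.43 Å at the transition state. The forecast of 2.38 Å for C4-C1 came out 0.05 Å too short, which counts as a hit. The second new bond stands at an N2-C9 distance of 2.32 Å. The forecast of 2.22 Å for N2-C9 came out 0.10 Å too short, which counts as a hit. I want the end of the path for scale. The finished ring carries a C4-C1 distance of 1.44 Å at the product end of the path and an N2-C9 distance of 1.36 Å.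

Lengths alone will not do, so I go to the bonding. The charges are IAO charges and the bond orders are of Wiberg's kind, in the IAO basis, at B3LYP-D3(BJ)/def2-SVP. The old bonds stand at an N5-N2 bond order of 1.45 at the transition state, a C4-N5 bond order of 2.09 and a C1-C9 bond order of 2.63.

Charge is my next check. Partner A has given up 0.06 e of charge at the transition state, and partner B has taken up 0.06 e of charge at the transition state. Atom by atom, I start with C4 with a charge of -0.08 e at the reactant end of the path and C1 with a charge of -0.02 e. The saddle point then has C4 with a charge of -0.01 e at the transition state and C1 with a charge of -0.07 e.

How do the two new bonds compare? The bond order of C4-C1 at the transition state, 0.21, and that of N2-C9, 0.22, are about the same. The calculation assigns a synchronicity of 0.97 at the transition state. Along the path N2-C9 and C4-C1 change together.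

Last question: how far along is the saddle point? C4-C1 has covered 16% of the way to its product bond order at the transition state. N2-C9 has covered 17% of the way to its product bond order. The two forming bonds have made 17% of their change in bond order on average. The blind forecast that the transition state would be early holds: the transition state is early.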